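Which bonds have to be made and broken in `O=[C:1]1[CH:2]=[C:8](C(F)(F)F)[CH2:9]1>>O=[C:1]=[CH:2][C:8](C(F)(F)F)=[CH2:9]`, and what stands on each side of the arrow?

As drawn, from left to right, this step is an electrocyclic ring opening of a cyclobutenone to a vinylketene.

C1-C9 breaks, and no new bond joins two atoms that were unbonded in the reactant. C1-C2 rises to a double bond, C8-C9 rises to a double bond, and C2-C8 drops to a single bond. The reactant is a cyclobutenone, a four-membered carbocycle with one carbonyl carbon and one carbon-carbon double bond in its ring. C1 is that carbonyl carbon, C2 carries one hydrogen, C8 bears the trifluoromethyl group, and C9 is the methylene carbon of the ring. The product is an open chain, a vinylketene, with the oxygen at one terminus and C9 at the other. In it C1 has the oxygen and C2 as its only neighbours, and C9 is a methylene end.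

A reaction energy is the difference between the minima at the two ends of the path; both levels are run on one set of geometries, from B3LYP-D3(BJ)/def2-SVP; the energies are electronic, in the gas phase. For this step the calculation gives a reaction energy of -5.9 kcal/mol at B3LYP-D3(BJ)/def2-SVP and of -3.8 kcal/mol at ωB97M-V/def2-TZVP, a shift of +2.1 kcal/mol. Over 127 counted steps of this class, the shift has its median at +3.3 kcal/mol; +1.9 kcal/mol to +5.0 kcal/mol holds eight of ten; this step is among those counted and lies inside that span. With a further step of this class in hand, the estimate of the reaction energy at ωB97M-V/def2-TZVP is the value at B3LYP-D3(BJ)/def2-SVP plus 3.3 kcal/mol, usually to within 1.7 kcal/mol (how far the span above reaches from its median); the margin is on the shift between the two levels alone, not on how accurate either level is. This step by the rule: -5.9 kcal/mol plus 3.3 kcal/mol comes to -2.6 kcal/mol, where ωB97M-V/def2-TZVP gives -3.8 kcal/mol; 1.2 kcal/mol apart, inside the margin.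

How often such an estimate holds was counted on some computed cases of the class; for further cases it may hold less often.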